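`CC(=O)OC[C:5]([C-:9](C#N)[N+:7](C)=[CH2:8])=[O:1]>>CC(=O)OC[C:5]1=[C:9](C#N)[N:7](C)[CH2:8][O:1]1`

`C[N+:7](=[CH2:8])[C-:9](C#N)[CH:5]=[O:1]>>C[N:7]1[CH2:8][O:1][CH:5]=[C:9]1C#N`

The two reactions shown share their class: either one, taken from left to right as drawn, is a ring closure of an acyl azomethine ylide to a 4-oxazoline.

Both members are built on one five-atom chain, and it ends up as a ring in both. On the left-hand side of each stands an open molecule: O1 is double-bonded to C5, C5 is joined to C9, C9 to N7, and N7 is double-bonded to the methylene carbon C8. The drawing puts a plus charge on N7 and a minus charge on C9. On the right-hand side stands an uncharged five-membered ring made of O1, C5, C9, N7 and C8. Set the two sides next to each other and the new connection is plain: C8-O1 forms, joining the two ends of the chain, so the ring closes. No link between two atoms is gone. C5-O1 drops to a single bond, as does N7-C8, and C9-C5 rises to a double bond. The one group that differs stands on C5: the hydrogen member has a hydrogen atom there, and the acetoxymethyl member has the acetoxymethyl group, joined through its methylene carbon. On each side, that group sits directly on C5, an atom whose bonds change.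

A difference of 1.0 kcal/mol or less is too close to call; above that, the lower reaction energy is the more negative or less positive one; the structures of reactants and products were optimised once, at B3LYP-D3(BJ)/def2-SVP, and both levels use them; both reaction energies are defined alike: the difference between the reactant and the product, each at its lowest located minimum, with the left-hand side subtracted; only the level changes; the reaction energies stay electronic and in the gas phase.

At B3LYP/def2-SVP, -3.8 kcal/mol is computed as the reaction energy of the acetoxymethyl member, -0.8 kcal/mol as that of the hydrogen member: the acetoxymethyl member is lower in reaction energy by 3.0 kcal/mol.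

At B3LYP-D3(BJ)/def2-SVP the reaction energy of the acetoxymethyl member is -3.0 kcal/mol and that of the hydrogen member -0.3 kcal/mol: the acetoxymethyl member is lower in reaction energy by 2.7 kcal/mol.

Run the hydrogen member's reaction forwards and the acetoxymethyl member's backwards, on paper: the energy of that exchange is the hydrogen member's reaction energy less the acetoxymethyl member's.

As the level changes, the acetoxymethyl member's reaction energy shifts by +0.8 kcal/mol, the hydrogen member's by +0.5 kcal/mol; the difference was +3.0 kcal/mol and becomes +2.7 kcal/mol: a change of 0.3 kcal/mol.

For 30 counted pairs from 33 reactions of the class, a reaction energy shifts by 0.5 kcal/mol in the median, a difference by 0.5 kcal/mol (sizes only); eight in ten differences change by 0.8 kcal/mol at most; of 22 pairs with a lower member at B3LYP/def2-SVP, that member is still the lower at B3LYP-D3(BJ)/def2-SVP in 22, the other one in none, and the call is too close in none; the pairs counted for the class include this pair.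

On a further pair from this class, the difference at B3LYP/def2-SVP is kept as the estimate at B3LYP-D3(BJ)/def2-SVP, with 0.8 kcal/mol either way covering eight cases out of ten; in 22 of the 22 ranked pairs the lower member stays the same; here the difference is no steadier than a single reaction energy, whose median shift is 0.5 kcal/mol against 0.5 kcal/mol; agreement between the two settings is counted; the accuracy of either level is a separate matter.

This pair's own difference changes by 0.3 kcal/mol between the two settings, within the rule's 0.8 kcal/mol; and the acetoxymethyl member keeps the lower reaction energy from B3LYP/def2-SVP to B3LYP-D3(BJ)/def2-SVP.

How often such an estimate holds was counted on some computed cases of the class; for further cases it may hold less often.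

B3LYP-D3(BJ)/def2-SVP puts the reaction energies too high: on the same geometries ωB97M-V/def2-TZVP gives -9.6 kcal/mol for the acetoxymethyl member and -7.3 kcal/mol for the hydrogen member.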